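The forecaster's first thought went to which atoms should reach for which, and we should start from the same drawing. Here it is on the board: `Cc1cc(F)c[n:6]c1.CC(C)[C:9](=[O:2])[O:3][OH:4]>>Cc1cc(F)c[n+:6]([O-:4])c1.CC(C)[C:9]([OH:2])=[O:3]`.

The step drawn here, read from left to right, is an oxidation of a pyridine at nitrogen to its N-oxide by a peracid.

Partner A is `Cc1c[n:6]cc(F)c1`, which bears N6, and partner B is `CC(C)[C:9](=[O:2])[O:3][OH:4]`, which bears O2, O3, O4, H4 and C9.

Let us go through the drawing slowly, as anyone at this board can. Partner A is a six-membered ring that contains N6. One ring carbon carries a methyl group and another carries a fluorine, and both of these carbons stand meta to N6. Partner B has a branched alkyl group on C9. C9 holds O2 by a double bond and O3 by a single bond, O3 is joined to O4, and O4 carries H4. Comparing the two sides of the arrow, we see that N6-O4 forms and H4-O2 forms, while O4-H4 breaks and O4-O3 breaks. So two bonds form and two break. On the right, O3-C9 is drawn as a double bond and C9-O2 as a single bond.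

Now let us follow the forecaster, who had these drawings and no numbers. The forecaster pictured a single motion in which the nitrogen lone pair would attack O4, O4-O3 would stretch and H4 would move over to O2. The forecaster reasoned that the methyl group should raise the nucleophilicity of the ring nitrogen. It reasoned that the fluorine should lower that nucleophilicity through the sigma framework. The two effects were expected to cancel roughly, or to tip slightly toward the fluorine. The forecaster judged that the branched alkyl group should leave the peracid a little less electrophilic. These effects were expected to push the barrier upward. The forecaster reasoned that the gas phase would offer no stabilizing solvent. The forecaster argued that a strongly exothermic reaction with a well organized proton shuttle should temper the barrier. From all of this the forecaster inferred a figure for the barrier.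

The proton came next in that reasoning. The forecaster pictured H4 shared nearly evenly between O4 and O2 at the saddle point, with H4-O2 a little longer than O4-H4. The forecaster concluded from the exothermicity and the long nitrogen-oxygen contact that the transition state should be central.

Now we turn to the calculation, and we can take our time over it. We begin with the frontier orbitals of the two partners. On partner A we note the HOMO of partner A at -7.1 eV at B3LYP-D3(BJ)/def2-SVP, along with the LUMO of partner A at -1.1 eV at B3LYP-D3(BJ)/def2-SVP. On partner B we note the HOMO of partner B at -7.8 eV at B3LYP-D3(BJ)/def2-SVP, along with the LUMO of partner B at -0.3 eV at B3LYP-D3(BJ)/def2-SVP. The gap from the HOMO of partner A to the LUMO of partner B at B3LYP-D3(BJ)/def2-SVP, 6.8 eV, and the gap from the HOMO of partner B to the LUMO of partner A at B3LYP-D3(BJ)/def2-SVP, 6.7 eV, are about the same.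

Energies go on the board next, so we fix what they mean. Each one carries the setting, unless another is named: electronic energy, PBE0-D3(BJ)/def2-SVP//B3LYP-D3(BJ)/def2-SVP, the gas phase, with a barrier measured from the complex of the two partners. For the step as a whole the calculation gives a -30.3 kcal/mol reaction energy between the minima at the two ends of the path, in electronic energy at PBE0-D3(BJ)/def2-SVP//B3LYP-D3(BJ)/def2-SVP in the gas phase.

How high is the pass on the way there? With the saddle point and the minima on both sides kept as optimised at B3LYP-D3(BJ)/def2-SVP, the barrier in electronic energy above the complex of the two partners in the gas phase comes to 26.6 kcal/mol at B3LYP-D3(BJ)/def2-SVP, 35.9 kcal/mol at M06-2X/6-311+G(d,p), 35.9 kcal/mol at M06-2X/def2-TZVP, 32.2 kcal/mol at ωB97X-D/def2-TZVP and 29.3 kcal/mol at PBE0-D3(BJ)/def2-SVP. The blind forecast of 16.0 kcal/mol for the barrier in electronic energy above the complex of the two partners at PBE0-D3(BJ)/def2-SVP//B3LYP-D3(BJ)/def2-SVP in the gas phase came out 13.3 kcal/mol too low.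

Let us go to H4 and the oxygen that receives it. At the far end of the path we have H4-O2 measuring 1.01 Å at the product end of the path, and the computed saddle point has H4-O2 measuring 1.58 Å at the transition state. The forecast of 1.25 Å for H4-O2 came out 0.33 Å too short.

Now the bond that H4 starts from. The reactant side gives us O4-H4 measuring 1.01 Å at the reactant end of the path, and the optimised saddle point gives us O4-H4 measuring 1.02 Å at the transition state. The forecast of 1.15 Å for O4-H4 came out 0.13 Å too long.

That leaves the two bonds at O4 between heavy atoms. For the incoming nitrogen we write down N6-O4 measuring 1.80 Å, next to N6-O4 measuring 1.29 Å at the product end of the path. For the peroxide link we write down O4-O3 measuring 1.43 Å at the reactant end of the path, next to O4-O3 measuring 1.90 Å at the transition state.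

Lengths alone leave us asking how far each bond has come, and electrons are part of that question too, so we need a common scale. Here charges are IAO charges and bond orders are Wiberg bond orders in the IAO basis, at B3LYP-D3(BJ)/def2-SVP. Partner A has given up 0.44 e of charge at the transition state, and partner B has taken up 0.44 e of charge at the transition state. On the ring side we put N6 with a charge of -0.23 e at the reactant end of the path beside N6 with a charge of -0.01 e at the transition state. On the peroxide side we put O3 with a charge of -0.18 e at the reactant end of the path beside O3 with a charge of -0.39 e at the transition state.

Then the bond orders. Around the heavy atoms we find N6-O4 with a bond order of 0.50 and O4-O3 with a bond order of 0.44. Around the proton we find O4-H4 with a bond order of 0.68 and H4-O2 with a bond order of 0.18.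

How far has each bond come on its own scale? N6-O4 has made 38% of its change in bond order, and O4-O3 has made 55% of its change in bond order. O4-H4 has made 4% of its change in bond order, and H4-O2 has made 25% of its change in bond order. On average the four forming and breaking bonds stand at 31% of their change in bond order. The blind forecast that the transition state would be central does not hold: the saddle point is early.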